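`C[Si](C)(C)/[CH:4]=[CH:9]\C.C[C:3](=[O:2])[O:10][OH:1]>>C[Si](C)(C)[C@H:4]1[C@@H:9](C)[O:1]1.C[C:3]([OH:2])=[O:10]`

`C/[CH:9]=[CH:4]\Br.C[C:3](=[O:2])[O:10][OH:1]>>C[C@H:9]1[C@@H:4](Br)[O:1]1.C[C:3]([OH:2])=[O:10]`

The two reactions shown share their class: either one, taken from left to right as drawn, is an epoxidation of an alkene by a peracid (the Prilezhaev reaction).

The single change between the two structures is the group on C4: the trimethylsilyl member carries a trimethylsilyl group there, the bromo member a bromine atom. Two molecules stand on the left-hand side of each reaction. One is a substituted propene, with C4 and C9 as its doubly bonded carbons and a methyl group on C9. The other is peracetic acid, whose C3 bears the carbonyl oxygen O2 and the oxygen O10, with O1 bonded to O10 and H1 bonded to O1. Two molecules stand on the right-hand side as well: an epoxide, which is a three-membered ring of two carbons and one oxygen, and acetic acid. In both reactions the right-hand side has the new bonds C9-O1, C4-O1 and H1-O2, and the bonds O1-H1 and O1-O10 are gone. C9-C4 drops to a single bond, C3-O2 drops to a single bond, and O10-C3 rises to a double bond. The changed group sits directly on C4, an atom whose bonds change: on a doubly bonded carbon on the left-hand side, on a ring carbon of the epoxide on the right-hand side.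

One definition serves both members: right-hand side less left-hand side, taken between the separate, relaxed molecules of the two sides; the four numbers rest on the structures optimised at B3LYP-D3(BJ)/def2-SVP; neither the kind of energy nor the medium changes: each number is an electronic reaction energy in the gas phase; two reaction energies within 1.0 kcal/mol of each other are too close to call; otherwise the more negative one is named as the lower.

For the reaction energy at B3LYP/def2-SVP the calculation returns -46.4 kcal/mol for the trimethylsilyl member and -48.5 kcal/mol for the bromo member; the bromo member's reaction energy is the lower of the two, by 2.1 kcal/mol.

At B3LYP-D3(BJ)/def2-SVP the reaction energy of the trimethylsilyl member is -46.4 kcal/mol and that of the bromo member -48.5 kcal/mol; the difference comes to 2.1 kcal/mol, and the lower value belongs to the bromo member.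

Run the bromo member's reaction forwards and the trimethylsilyl member's backwards, on paper: the energy of that exchange is the bromo member's reaction energy less the trimethylsilyl member's.

From B3LYP/def2-SVP to B3LYP-D3(BJ)/def2-SVP, 0.0 kcal/mol is the shift of the trimethylsilyl member's reaction energy and 0.0 kcal/mol that of the bromo member's; the difference is -2.1 kcal/mol both times: unchanged to the tenth.

The count for this class covers 756 pairs built from 492 reactions: signs aside, the median is 0.1 kcal/mol for a reaction energy's shift and 0.1 kcal/mol for a difference's change, and 0.2 kcal/mol bounds the change in eight pairs out of ten; of 426 pairs with a lower member at B3LYP/def2-SVP, that member is still the lower at B3LYP-D3(BJ)/def2-SVP in 410, the other one in none, and the call is too close in 16; the pairs counted for the class include this pair.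

In the case of one more pair from this class, take the difference at B3LYP-D3(BJ)/def2-SVP to be its value at B3LYP/def2-SVP: within 0.2 kcal/mol of that value eight times out of ten; of the 426 ranked pairs the ranking survives in 410; here the difference is no steadier than a single reaction energy, whose median shift is 0.1 kcal/mol against 0.1 kcal/mol; the counts compare one setting with the other and give no verdict on either level.

In this pair the difference is the same to the tenth at both settings, within the rule's 0.2 kcal/mol; the bromo member stays the lower member, at B3LYP/def2-SVP and at B3LYP-D3(BJ)/def2-SVP.

How often such an estimate holds was counted on some computed cases of the class; for further cases it may hold less often.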